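`C1CC1[N+:4](=[CH2:5])[O-:3].C[C:1]#[C:6]c1c(F)c(F)c(F)c(F)c1F`

Notes to self on this nitrone and alkyne pair. The nitrone `[CH2:5]=[N+:4]([O-:3])C1CC1` is the same in both reactions: a cyclopropyl group on N4, with the methylene carbon C5 and the oxygen O3 as its two reacting ends. Each alkyne has a methyl group on C1. The other alkyne carbon, C6, is where the two reactions differ. It carries a pentafluorophenyl ring in `CC#Cc1c(F)c(F)c(F)c(F)c1F` and an acetoxymethyl chain in `CC#CCOC(C)=O`. The varied group stands directly on an atom that gains a bond. Drawn out, the two reactions are `C1CC1[N+:4](=[CH2:5])[O-:3].C[C:1]#[C:6]c1c(F)c(F)c(F)c(F)c1F>>C[C:1]1=[C:6](c2c(F)c(F)c(F)c(F)c2F)[CH2:5][N:4](C2CC2)[O:3]1` and `C1CC1[N+:4](=[CH2:5])[O-:3].CC(=O)OC[C:6]#[C:1]C>>CC(=O)OC[C:6]1=[C:1](C)[O:3][N:4](C2CC2)[CH2:5]1`. In both, C5-C6 and O3-C1 form, N4-C5 drops from a double to a single bond, and a ring of five atoms closes, with a double bond left between C1 and C6.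

The forecaster reasoned that the acetoxymethyl chain would be mildly withdrawing by induction but unable to conjugate with the triple bond. It reasoned that this alkyne would then behave like a dialkyl acetylene, a sluggish partner for a nitrone. The forecaster expected the pentafluorophenyl ring to pull strongly on electrons and to conjugate with the triple bond. It thought the nitrone would act as the donor toward the alkyne. An electron-poor conjugated alkyne should then meet a lower barrier. The forecaster judged that the ortho fluorines and a tighter starting complex would add slightly to the barrier. The forecaster concluded that the pentafluorophenyl member would have the lower barrier, and it guessed the size of the gap as well.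

The level is ωB97M-V/def2-TZVP//B3LYP-D3(BJ)/def2-SVP in the gas phase, the energies are given in electronic energy and a barrier is counted from the complex of the two partners, unless something else is named. The blind forecast that the pentafluorophenyl member would have the lower barrier holds: the barrier in electronic energy above the complex of the two partners at ωB97M-V/def2-TZVP//B3LYP-D3(BJ)/def2-SVP in the gas phase for the acetoxymethyl member, 20.9 kcal/mol, is higher than that for the pentafluorophenyl member, 18.4 kcal/mol. On the size of the gap, the blind forecast of 2.5 kcal/mol for the gap by which the pentafluorophenyl member would lie below the other, both barriers taken in electronic energy above the complex of the two partners at ωB97M-V/def2-TZVP//B3LYP-D3(BJ)/def2-SVP in the gas phase, came out exactly right, which counts as a hit. Read from the acetoxymethyl side, the barrier in electronic energy above the complex of the two partners at ωB97M-V/def2-TZVP//B3LYP-D3(BJ)/def2-SVP in the gas phase of the acetoxymethyl member lies 2.5 kcal/mol above that of the pentafluorophenyl member.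

Now the two transition states, beginning at the atom that bears the change. The new bond at C6 is C5-C6. Here C5-C6 at the transition state of the acetoxymethyl member, 2.12 Å, is shorter than that bond at the transition state of the pentafluorophenyl member, 2.22 Å. Across the forming ring, O3 meets C1, the carbon with the methyl group. For that bond, O3-C1 at the transition state of the pentafluorophenyl member, 2.07 Å, is shorter than that bond at the transition state of the acetoxymethyl member, 2.18 Å.

Next, how far the bonds have come. Bond orders are Wiberg bond orders in the IAO basis, at B3LYP-D3(BJ)/def2-SVP. In these terms, the mean share of their change in bond order that the two forming bonds have made at the transition state of the pentafluorophenyl member, 31%, and that at the transition state of the acetoxymethyl member, 33%, are about the same. On the place along the path, the transition state is early in both members. How evenly the two bonds change is the next thing to look at. The synchronicity at the transition state of the acetoxymethyl member, 0.84, is smaller than that at the transition state of the pentafluorophenyl member, 0.96, and C5-C6 and O3-C1 are about equally far along at the transition state of the pentafluorophenyl member. At the end of the step, the reaction energy in electronic energy between the minima at the two ends of the path at ωB97M-V/def2-TZVP//B3LYP-D3(BJ)/def2-SVP in the gas phase for the pentafluorophenyl member, -42.9 kcal/mol, and that for the acetoxymethyl member, -42.5 kcal/mol, are about the same.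

Does the C5-C6 distance at the transition state go along with the barrier in this pair?

In this pair the lower barrier in electronic energy above the complex of the two partners at ωB97M-V/def2-TZVP//B3LYP-D3(BJ)/def2-SVP in the gas phase goes with the longer C5-C6 distance at the transition state.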